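Which bonds have to be made and broken in `FC(F)(F)c1cccc(/[CH:4]=[CH:6]/[CH2:8][O:7][CH:5]=[CH2:9])c1>>FC(F)(F)c1cccc([C@H:4]([CH2:9][CH:5]=[O:7])[CH:6]=[CH2:8])c1`? C9-C4 has to form and O7-C8 has to break. As drawn, from left to right, this step is a Claisen-type [3,3]-sigmatropic rearrangement of an allyl vinyl or allyl aryl ether, sulfide or amine. What else has to change, going by the drawing? C5-O7 rises to a double bond and C8-C6 rises to a double bond, while C9-C5 drops to a single bond and C6-C4 drops to a single bond. C9 is the terminal carbon of the vinyl group on O7, and C4 is the alkene carbon that carries the ring with the trifluoromethyl group.

On what structures does any number here stand? The saddle point and the minima on both sides were optimised at B3LYP-D3(BJ)/def2-SVP, and every other level is a single point on those structures. At that saddle point the reacting atoms form a ring of six atoms, in a boat shape. Two things remain open. How high is the barrier? And how far does that number differ from level to level?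

Unless something else is named, an energy here is an electronic energy at B3LYP-D3(BJ)/def2-SVP in the gas phase and a barrier is counted from the reactant at its lowest located minimum. The calculation finds a barrier that comes to 31.9 kcal/mol above the reactant at its lowest located minimum, in electronic energy at B3LYP-D3(BJ)/def2-SVP in the gas phase. What remains once the dispersion term is taken off? A single point there has a barrier that comes to 35.8 kcal/mol above the reactant at its lowest located minimum, in electronic energy at B3LYP/def2-SVP//B3LYP-D3(BJ)/def2-SVP in the gas phase. What of a change of basis set alone? That single point has a barrier that comes to 29.6 kcal/mol above the reactant at its lowest located minimum, in electronic energy at B3LYP-D3(BJ)/def2-TZVP//B3LYP-D3(BJ)/def2-SVP in the gas phase. A different functional on the original basis set brings a barrier that comes to 35.9 kcal/mol above the reactant at its lowest located minimum, in electronic energy at PBE0-D3(BJ)/def2-SVP//B3LYP-D3(BJ)/def2-SVP in the gas phase. Two further levels remain. One of them shows a barrier that comes to 40.2 kcal/mol above the reactant at its lowest located minimum, in electronic energy at M06-2X/def2-TZVP//B3LYP-D3(BJ)/def2-SVP in the gas phase. The other shows a barrier that comes to 38.2 kcal/mol above the reactant at its lowest located minimum, in electronic energy at ωB97M-V/def2-TZVP//B3LYP-D3(BJ)/def2-SVP in the gas phase.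

And how does the product stand against the reactant? The geometry's own level has a -12.2 kcal/mol reaction energy between the reactant and the product, each at its lowest located minimum, in electronic energy at B3LYP-D3(BJ)/def2-SVP in the gas phase. The single point with the dispersion term taken off has a -8.8 kcal/mol reaction energy between the reactant and the product, each at its lowest located minimum, in electronic energy at B3LYP/def2-SVP//B3LYP-D3(BJ)/def2-SVP in the gas phase. The change of basis set alone brings a -11.9 kcal/mol reaction energy between the reactant and the product, each at its lowest located minimum, in electronic energy at B3LYP-D3(BJ)/def2-TZVP//B3LYP-D3(BJ)/def2-SVP in the gas phase. The different functional brings a -13.4 kcal/mol reaction energy between the reactant and the product, each at its lowest located minimum, in electronic energy at PBE0-D3(BJ)/def2-SVP//B3LYP-D3(BJ)/def2-SVP in the gas phase. The last two levels show a -11.2 kcal/mol reaction energy between the reactant and the product, each at its lowest located minimum, in electronic energy at M06-2X/def2-TZVP//B3LYP-D3(BJ)/def2-SVP in the gas phase and a -14.6 kcal/mol reaction energy between the reactant and the product, each at its lowest located minimum, in electronic energy at ωB97M-V/def2-TZVP//B3LYP-D3(BJ)/def2-SVP in the gas phase.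

A sceptic still has to ask what each single point shifts, and in which direction, so the barriers come back one at a time. For the dispersion term, the answer is a clause of its own: at B3LYP-D3(BJ)/def2-SVP, in electronic energy, the D3(BJ) dispersion term lowers the barrier, counted from the reactant at its lowest located minimum, by 3.9 kcal/mol. For the basis set, in electronic energy in the gas phase, the change from B3LYP-D3(BJ)/def2-SVP to B3LYP-D3(BJ)/def2-TZVP//B3LYP-D3(BJ)/def2-SVP lowers the barrier, counted from the reactant at its lowest located minimum, by 2.3 kcal/mol. For the different functional, in electronic energy in the gas phase, the change from B3LYP-D3(BJ)/def2-SVP to PBE0-D3(BJ)/def2-SVP//B3LYP-D3(BJ)/def2-SVP raises the barrier, counted from the reactant at its lowest located minimum, by 4.0 kcal/mol. Of the last two levels, the one taken up next has this shift: in electronic energy in the gas phase, the change from B3LYP-D3(BJ)/def2-SVP to M06-2X/def2-TZVP//B3LYP-D3(BJ)/def2-SVP raises the barrier, counted from the reactant at its lowest located minimum, by 8.3 kcal/mol. For the other, in electronic energy in the gas phase, the change from B3LYP-D3(BJ)/def2-SVP to ωB97M-V/def2-TZVP//B3LYP-D3(BJ)/def2-SVP raises the barrier, counted from the reactant at its lowest located minimum, by 6.3 kcal/mol.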